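Both reactants carry their groups directly on the reacting atoms. In `[CH2:9]=[CH:5]/[CH:1]=[CH:7]/C#N` the cyano group sits on C7, one end of a chain of four carbons, C7, C1, C5 and C9, with double bonds between C7 and C1 and between C5 and C9; C9 is a methylene end. In `[O:3]=[CH:2]c1cccs1` the aldehyde carbon C2 bears a thiophene ring, attached through the ring carbon next to sulfur, and O3 is the carbonyl oxygen. The product `N#C[C@H:7]1[CH:1]=[CH:5][CH2:9][C@H:2](c2cccs2)[O:3]1` contains a ring of six atoms: C7, C1, C5, C9, C2 and O3. The cyano group stays on C7 and the thiophene ring stays on C2, so both substituted ring carbons are bonded to O3. Two bonds form, C9-C2 and C7-O3. C5-C1 rises to a double bond, while C9-C5, C1-C7 and C2-O3 each drop to a single bond. At the saddle point, which has an exo shape, the reacting atoms form a ring of six atoms.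

The saddle point and the minima on both sides were optimised at B3LYP-D3(BJ)/def2-SVP; each further level here is a single point on those structures. How high is the barrier, what is the reaction energy, and how far do these numbers depend on the level? What follows is electronic energy at B3LYP-D3(BJ)/def2-SVP in the gas phase wherever nothing else is named, with each barrier counted from the separated molecules. The calculation gives this step a barrier of 26.9 kcal/mol in electronic energy above the separated molecules at B3LYP-D3(BJ)/def2-SVP in the gas phase. For the overall change there is a -14.4 kcal/mol reaction energy in electronic energy between the separate, relaxed molecules of the two sides at B3LYP-D3(BJ)/def2-SVP in the gas phase.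

The next level changes the basis set alone. With it, the step has a barrier of 31.2 kcal/mol in electronic energy above the separated molecules at B3LYP-D3(BJ)/def2-TZVP//B3LYP-D3(BJ)/def2-SVP in the gas phase. In electronic energy in the gas phase, the change from B3LYP-D3(BJ)/def2-SVP to B3LYP-D3(BJ)/def2-TZVP//B3LYP-D3(BJ)/def2-SVP raises the barrier, counted from the separated molecules, by 4.3 kcal/mol. The overall change comes to a -7.9 kcal/mol reaction energy in electronic energy between the separate, relaxed molecules of the two sides at B3LYP-D3(BJ)/def2-TZVP//B3LYP-D3(BJ)/def2-SVP in the gas phase.

The last level keeps that basis set and changes the functional alone. Here the step has a barrier of 31.2 kcal/mol in electronic energy above the separated molecules at ωB97M-V/def2-TZVP//B3LYP-D3(BJ)/def2-SVP in the gas phase. In electronic energy in the gas phase, the change from B3LYP-D3(BJ)/def2-SVP to ωB97M-V/def2-TZVP//B3LYP-D3(BJ)/def2-SVP raises the barrier, counted from the separated molecules, by 4.3 kcal/mol. For the overall change this level yields a -18.9 kcal/mol reaction energy in electronic energy between the separate, relaxed molecules of the two sides at ωB97M-V/def2-TZVP//B3LYP-D3(BJ)/def2-SVP in the gas phase.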